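Bonds to make, bonds to break: you take them by their atom labels in `C[C:1](=[CH2:4])[CH:8]=[O:6].C1C[CH:9]=[CH:7]O1>>C[C:1]1=[CH:8][O:6][C@@H:9]2CCO[C@@H:7]2[CH2:4]1`. The step drawn here, read from left to right, is a hetero-Diels-Alder reaction of a heterodiene with an alkene.

Which molecule is which? On the left you have `[CH2:4]=[C:1](C)[CH:8]=[O:6]`, methacrolein. Its four atoms C4, C1, C8 and O6 make up the heterodiene. C4 is a methylene end, double-bonded to C1. C1 carries a methyl group and has a single bond to C8. C8 is the aldehyde carbon, with one hydrogen and a double bond to O6. The alkene is `[CH:9]1=[CH:7]OCC1`, a dihydrofuran: a five-membered ring with one oxygen. Its double bond joins C7 and C9. C7 carries one hydrogen and is bonded to the ring oxygen; C9 carries one hydrogen and is bonded to a ring methylene group.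

What do you have to make? Two bonds form: C4-C7 and O6-C9. And what do you have to break? As drawn, no bond breaks outright; the changes elsewhere are changes of order. C4-C1 drops to a single bond. C8-O6 drops to a single bond. C7-C9 drops to a single bond. C1-C8 rises to a double bond. At the saddle point the reacting atoms form a ring of six atoms, and the shape is exo.

What is new in `C[C:1]1=[CH:8][O:6][C@@H:9]2CCO[C@@H:7]2[CH2:4]1`? A six-membered ring containing O6, fused to the five-membered ring along C7-C9. C7 now bears C4 and the ring oxygen, C9 bears O6, and C1-C8 is the double bond of the new ring, with the methyl group on C1.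

On geometries from B3LYP-D3(BJ)/def2-SVP throughout: electronic energies in the gas phase, with barriers from the separated molecules. At B3LYP-D3(BJ)/def2-SVP this step's barrier is 21.3 kcal/mol, at B3LYP-D3(BJ)/def2-TZVP 25.4 kcal/mol: a move by +4.1 kcal/mol. Its class, 153 steps computed alike, has a median of +3.8 kcal/mol for that change, with eight of ten from +3.0 kcal/mol to +4.5 kcal/mol: this step lies inside that span. Add the class's median to a barrier at B3LYP-D3(BJ)/def2-SVP: in eight of ten or more of these steps the sum lay within 0.8 kcal/mol of the barrier at B3LYP-D3(BJ)/def2-TZVP; on a next step of the class allow for as much. Tried on this step: 25.1 kcal/mol expected, 25.4 kcal/mol found at B3LYP-D3(BJ)/def2-TZVP: off by 0.3 kcal/mol, inside the allowance.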